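What sits at the atoms that react in `CC(=O)N[C:3](CCC/[CH:9]=[CH:1]/[CH:2]=[CH2:4])=[CH2:7]>>CC(=O)N[C@:3]12CCC[C@H:9]1[CH:1]=[CH:2][CH2:4][CH2:7]2`? C3 carries the acetylamino group through its nitrogen, a methylene end, C7, through a double bond, and a chain of three methylene groups. That chain ends at C9, which bears one hydrogen and is drawn trans across its double bond to C1. C1 and C2 each bear one hydrogen, and C2 is doubly bonded to C4, a second methylene end.

The step drawn here, read from left to right, is an intramolecular Diels-Alder reaction.

Which atoms make up the two reacting units? The reactant `[CH2:4]=[CH:2]/[CH:1]=[CH:9]/CCC[C:3](=[CH2:7])NC(C)=O` is one open-chain molecule. Its conjugated diene runs C9, C1, C2, C4, and its alkene is C3 and C7. The chain of three methylene groups links C3 to C9, one end of the diene. The acetylamino group stands on the alkene, at the atom that the chain also holds.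

Which bonds change? Two bonds form: C4-C7 joins the two methylene ends, and C9-C3 joins the two atoms that carry the chain. C7-C3 drops to a single bond. C1-C9 drops to a single bond, and C4-C2 drops to a single bond. C2-C1 rises to a double bond.

What is new in the product `CC(=O)N[C@@:3]12[CH2:7][CH2:4][CH:2]=[CH:1][C@@H:9]1CCC2`? It has a six-membered carbocycle of C3, C7, C4, C2, C1 and C9, with its one double bond at C2-C1. A five-membered carbocycle holds C3, C9 and the three chain methylene groups, and the two rings share C9-C3. C3 now bears the nitrogen and three carbons, and C9 bears one hydrogen and three carbons.

Both barriers are electronic energies in the gas phase, counted from the reactant at its lowest located minimum, on geometries from B3LYP-D3(BJ)/def2-SVP. 30.3 kcal/mol at B3LYP/def2-SVP, 23.5 kcal/mol at B3LYP-D3(BJ)/def2-SVP: this step's barrier moves by -6.8 kcal/mol between the two. For that change the class's median is -7.3 kcal/mol over 329 steps computed alike; eight of ten lie between -9.0 kcal/mol and -4.6 kcal/mol; this step lies inside that span. Add the class's median to a barrier at B3LYP/def2-SVP: in eight of ten or more of these steps the sum lay within 2.7 kcal/mol of the barrier at B3LYP-D3(BJ)/def2-SVP; on a next step of the class allow for as much. On this step itself 30.3 kcal/mol with the median added gives 23.0 kcal/mol, 0.5 kcal/mol from the 23.5 kcal/mol at B3LYP-D3(BJ)/def2-SVP: within that allowance.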